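I start with what is drawn. The diene `Br[C:2]([CH:8]=[CH2:7])=[CH2:9]` carries a bromine on C2, an inner carbon. Its two ends, C7 and C9, are plain methylene groups. The other molecule, `C[C:5]1=[CH:1]CCC1=O`, is a ring of five atoms with a ketone. Its double bond is C5-C1. C5 bears a methyl group and stands next to the carbonyl carbon. C1 bears a hydrogen and a ring methylene group.

Now the bonds. The product is `C[C@@:5]12C(=O)CC[C@@H:1]1[CH2:9][C:2](Br)=[CH:8][CH2:7]2`. C7-C5 forms and C9-C1 forms. C7-C8 drops to a single bond, and so does C2-C9. C5-C1 drops to a single bond too. C8-C2 rises to a double bond, and the bromine stays on C2. So C5 becomes a carbon with four carbon neighbours, at the junction of the two rings of the product. At the saddle point the reacting atoms form a ring of six atoms, and its shape is exo.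

I need an energy now, and a convention for it. Here energies are given in electronic energy at B3LYP-D3(BJ)/def2-SVP in the gas phase, unless something else is named, and a barrier is counted from the separated molecules. The saddle point and the minima on both sides were optimised at that level. Every other level is a single point on those geometries.

How high is the barrier at the geometry's own level? The optimised structures yield a barrier in electronic energy above the separated molecules at B3LYP-D3(BJ)/def2-SVP in the gas phase that comes to 15.1 kcal/mol. And the whole step? It comes with a reaction energy of -39.7 kcal/mol in electronic energy between the separate, relaxed molecules of the two sides at B3LYP-D3(BJ)/def2-SVP in the gas phase.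

What do the other levels say about this one saddle point? I go through them by name. I begin with the other small basis set. That single point returns a barrier in electronic energy above the separated molecules at B3LYP-D3(BJ)/6-31G(d)//B3LYP-D3(BJ)/def2-SVP in the gas phase that comes to 14.6 kcal/mol. Against my starting number, going from B3LYP-D3(BJ)/def2-SVP to B3LYP-D3(BJ)/6-31G(d)//B3LYP-D3(BJ)/def2-SVP, in electronic energy in the gas phase, moves the barrier, counted from the separated molecules, by 0.4 kcal/mol, which counts as about the same.

Next, the two levels whose names lack the dispersion label. One of them has a barrier in electronic energy above the separated molecules at B3LYP/def2-SVP//B3LYP-D3(BJ)/def2-SVP in the gas phase that comes to 26.7 kcal/mol. In terms of the shift, going from B3LYP-D3(BJ)/def2-SVP to B3LYP/def2-SVP//B3LYP-D3(BJ)/def2-SVP, in electronic energy in the gas phase, raises the barrier, counted from the separated molecules, by 11.6 kcal/mol. Its companion shows a barrier in electronic energy above the separated molecules at B3LYP/6-31G(d)//B3LYP-D3(BJ)/def2-SVP in the gas phase that comes to 26.3 kcal/mol. There, going from B3LYP-D3(BJ)/def2-SVP to B3LYP/6-31G(d)//B3LYP-D3(BJ)/def2-SVP, in electronic energy in the gas phase, raises the barrier, counted from the separated molecules, by 11.2 kcal/mol.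

Then the triple-zeta level. For it, going from B3LYP-D3(BJ)/def2-SVP to B3LYP-D3(BJ)/def2-TZVP//B3LYP-D3(BJ)/def2-SVP, in electronic energy in the gas phase, raises the barrier, counted from the separated molecules, by 4.0 kcal/mol. Its reaction energy I note as well: a reaction energy of -31.8 kcal/mol in electronic energy between the separate, relaxed molecules of the two sides at B3LYP-D3(BJ)/def2-TZVP//B3LYP-D3(BJ)/def2-SVP in the gas phase.

One level remains, with another functional in its name. For this level, going from B3LYP-D3(BJ)/def2-SVP to PBE0-D3(BJ)/def2-SVP//B3LYP-D3(BJ)/def2-SVP, in electronic energy in the gas phase, lowers the barrier, counted from the separated molecules, by 1.7 kcal/mol. Outside that comparison, ωB97M-V/def2-TZVP, which benchmarks usually find more accurate, gives this step a barrier of 21.8 kcal/mol and a reaction energy of -41.4 kcal/mol on the same geometries.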